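`[c:6]1c(OC[CH:7]=[CH2:4])c(OC)ccc1-c1c(-c2cc(OC)c(OC)c(OC)c2)c(ss1)=O`

Student: What happens at the radical carbon of this molecule, and what does that step cost?

Tutor: How near does C6 come to C4 at the saddle point, and how high is the barrier to get there? Look at the structures: `[c:6]1c(OC[CH:7]=[CH2:4])c(OC)ccc1-c1c(-c2cc(OC)c(OC)c(OC)c2)c(ss1)=O>>O(c1c(OC)cc(-c2c(ssc2=O)-c2[c:6]3c(OC[CH:7][CH2:4]3)c(OC)cc2)cc1OC)C`. The reaction is a six-membered ring closure by an aryl radical onto an allyl group. On the left, C6 is the ring carbon that carries the unpaired electron. One neighbour of C6 bears the allyloxy group, and the other bears the ring with two sulfur atoms. The double bond of the allyl group joins C7 to C4, and C4 is its terminal methylene carbon. On the right, C4-C6 is the new bond, and C4-C7 becomes a single bond. The product carries its unpaired electron on C7. One bond forms, and none is drawn as breaking.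

So what does the transition state look like? How far apart are C4 and C6 there, and how much has C4-C7 stretched? The saddle point shows C4-C6 at 2.33 Å in the transition structure, with C4-C7 at 1.34 Å in the transition state. The drawn double bond shows C4-C7 at 1.32 Å at the reactant end. The closed ring shows a C4-C6 length of 1.51 Å at the path's product end and a C4-C7 distance of 1.49 Å at the product end.

Now the energy. For these numbers, gas-phase free energy (low modes after Grimme, at 298 K and 1 atm) is meant, counted from the minimum at the start of the path. The neural network potential OrbMol v2 yielded the coordinates and energies. The climb comes to a 6.0 kcal/mol barrier. And where does the step finish? The computation finds a reaction energy of -36.3 kcal/mol, between the two end minima. One initial conformer underlies the barrier. The potential approximates ωB97M-V with def2-TZVPD.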